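The first partner, `C/[N+:7]([CH2-:8])=[CH:6]/C#N`, carries a formal negative charge on the methylene carbon C8 and a formal positive charge on N7. N7 also bears a methyl group and is drawn with a double bond to C6. C6 holds one hydrogen and a cyano group. The second partner, `COC[C:2]#[CH:4]`, is an alkyne. Its carbon C4 holds only a hydrogen, while C2 is joined to a methylene group that leads on to a methoxy group.

The product is `COC[C:2]1=[CH:4][CH2:8][N:7](C)[C@@H:6]1C#N`, a ring of five atoms that contains one nitrogen. To reach it, two bonds form: C6-C2 is a new bond between the carbon with the cyano group and the substituted alkyne carbon, and C8-C4 is a new bond between the two ends that have only hydrogens. Inside the alkyne, C2-C4 drops to a double bond, and inside the first partner, C6-N7 drops to a single bond. The whole change is written `C/[N+:7]([CH2-:8])=[CH:6]/C#N.COC[C:2]#[CH:4]>>COC[C:2]1=[CH:4][CH2:8][N:7](C)[C@@H:6]1C#N`.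

Three things are open. Where do the atoms stand, and what is the energy, at the points along the path? Where on the path does the transition state lie, and how high is it? Do the bonds change in one go or in separate stages?

Two conventions come in now. For the energies, the level is B3LYP-D3(BJ)/def2-SVP in the gas phase and the energies are given in electronic energy, unless something else is named; a barrier is counted from the complex of the two partners. For the bonds, the bond orders are of Wiberg's kind, in the IAO basis.

The place to begin is the reactant end of the path, and the things to look at there are the two gaps between the partners, from C6 to C2 and from C8 to C4. In the calculation, 1% into the stretch of the path in which the bonds change, the electronic energy at B3LYP-D3(BJ)/def2-SVP in the gas phase stands at 2.5 kcal/mol above the complex of the two partners; C6-C2 is 2.84 Å long (bond order 0.05), C8-C4 is 2.70 Å long (0.07).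

Where does the transition state lie? According to the computed path, the transition state comes at 28% of the stretch of the path in which the bonds change. As to its character, judged by how far the bond changes have come, the transition state is early.

How high is it? The optimised saddle point stands for a barrier in electronic energy above the complex of the two partners at B3LYP-D3(BJ)/def2-SVP in the gas phase that comes to 5.5 kcal/mol. Beside this number stands a second one on the same geometry, a barrier in electronic energy above the complex of the two partners at ωB97M-V/def2-TZVP//B3LYP-D3(BJ)/def2-SVP in the gas phase that comes to 6.7 kcal/mol.

What does the molecule look like beyond the saddle point? The same two contacts are the ones to watch, each with its length and its bond order, and the energy is again counted against the complex. At the next point to be looked at, 51% into the stretch of the path in which the bonds change, the electronic energy at B3LYP-D3(BJ)/def2-SVP in the gas phase stands at 3.0 kcal/mol below the complex of the two partners; C6-C2 is 2.32 Å long (bond order 0.44), C8-C4 is 1.96 Å long (0.65).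

How is each new bond placed on the path by its own measure? For the bond at the cyano-bearing carbon, C6-C2 is half changed at 56% of the stretch of the path in which the bonds change. For the bond at the methylene carbon, C8-C4 is half changed at 43% of that stretch.

One question is left: does the path have separate stages? The calculation finds that along the path the bonds change in one stage.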